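B: Which bond moves first in this step, the one that breaks or the one that forms?

A: Start from the drawing: `c1ccc(/[CH:9]=[CH:3]\[CH2:4][N:7]=[N+:1]=[N-:6])nc1>>c1ccc([C@@H:9]([N:6]=[N+:1]=[N-:7])[CH:3]=[CH2:4])nc1`. As drawn, from left to right, this step is a [3,3]-sigmatropic shift of an allylic azide (Winstein rearrangement).

B: What has to change?

A: N6-C9 forms and N7-C4 breaks. C3-C9 drops to a single bond, and C4-C3 rises to a double bond.

B: What sits on the reacting atoms?

A: C9 carries one hydrogen and the pyridine ring, joined at the carbon beside the ring nitrogen. C4 carries two hydrogens in the reactant. N7 is the azide nitrogen bonded to C4, N1 the central one and N6 the terminal one.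

B: Does the path stop at an intermediate, with the azide detached from the carbon chain, or does it run straight through?

A: The path runs in one stage.

B: Then the saddle point. How long are the two bonds there?

A: The optimised structure has lengths of 2.12 Å for N6-C9 and 2.20 Å for N7-C4 at the transition state. The charges are IAO charges and the bond orders are of Wiberg's kind, in the IAO basis, at B3LYP-D3(BJ)/def2-SVP.

B: How far has each bond come, and in what sequence?

A: There, N7-C4 stands at 68% of its change in bond order at the transition state, and N6-C9 stands at 36% of its change in bond order. As for the sequence, along the path N7-C4 changes before N6-C9. The transition state is central.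

B: What of the azide's own bonds?

A: Within the azide, the saddle point has an N6-N1 bond order of 1.87 at the transition state and an N1-N7 bond order of 1.95.

B: Does N6 carry extra charge as it reaches C9?

A: The terminal nitrogen has a charge of -0.20 e on N6 at the reactant end of the path and a charge of -0.32 e on N6 at the transition state. Its new partner has a charge of -0.15 e on C9 at the reactant end of the path and a charge of -0.04 e on C9 at the transition state.

B: How high is the climb, and where does the step end?

A: The level here is ωB97X-D/def2-SVP//B3LYP-D3(BJ)/def2-SVP in the gas phase and the kind of energy electronic energy, save where another is named; a barrier is measured from the reactant at its lowest located minimum. The calculation gives a barrier in electronic energy above the reactant at its lowest located minimum at ωB97X-D/def2-SVP//B3LYP-D3(BJ)/def2-SVP in the gas phase that comes to 33.0 kcal/mol. The step ends with a reaction energy of 4.3 kcal/mol in electronic energy between the reactant and the product, each at its lowest located minimum at ωB97X-D/def2-SVP//B3LYP-D3(BJ)/def2-SVP in the gas phase.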